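From `COC(=O)[C@@]1(NC(C)=O)C[C@H:3]2[CH:6]=[CH:4][C@@H:2]1[C:8](=O)[O:5]2>>O=[C:8]=[O:5].COC(=O)[C@@]1(NC(C)=O)C[CH:3]=[CH:6][CH:4]=[CH:2]1`, the bonds to break are C2-C8 and C3-O5; no bond has to form between atoms that start apart. The starting molecule has a carbon ring of six atoms, and a link of one carbon and one oxygen spans that ring from side to side as a cyclic ester. In this link O5 is joined to C3 and to C8, and C8 carries a carbonyl oxygen and is joined to C2. C2 and C3 each carry one hydrogen. C4 and C6 are the two carbons of the ring's double bond, with C4 joined to C2 and C6 joined to C3. On its other side C2 is joined to a ring carbon with no hydrogen, which carries a methyl ester group and an acetylamino group. On its other side C3 is joined to a methylene carbon, and this methylene links back to the substituted carbon. C8 and O5 leave as carbon dioxide, and O5-C8 rises to a double bond. The ring left behind is a diene: C2-C4 and C6-C3 rise to double bonds, and C4-C6 drops to a single bond.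

A card (the numbers of one class's reactions, counted together) of this reaction's class rests on 30 reactions that we have computed ourselves; each is, as drawn, a retro-Diels-Alder loss of carbon dioxide from the bicyclic adduct of a 2-pyrone and an alkene; all of them start from the adduct of 2-pyrone or methyl 2-pyrone-5-carboxylate and a 1,1-disubstituted alkene. Energies are electronic energies at ωB97M-V/def2-TZVP//B3LYP-D3(BJ)/def2-SVP in the gas phase; a barrier counts from the minimum at the reactant end of the path. The card's median barrier is 38.0 kcal/mol, and eight of ten of its barriers lie between 35.9 kcal/mol and 39.7 kcal/mol. With each member left out in turn, the median of the others misses its barrier by 1.2 kcal/mol on the mean and comes within two kcal/mol for 80% of them. The other members' median gives this reaction 38.1 kcal/mol. Calculated, this reaction's barrier is 35.6 kcal/mol. Of the card's barriers eight in ten fill a range, and this one lies under its lower end. 2.5 kcal/mol too high: so the estimate came out, a miss larger than the card's mean error of 1.2 kcal/mol. At the saddle point, C2-C8 measures 1.77 Å to 1.84 Å in eight of ten of the card's reactions, 1.82 Å by the card's estimate and 1.77 Å in the calculation; C3-O5 measures 2.11 Å to 2.23 Å in eight of ten of the card's reactions, 2.16 Å by the card's estimate and 2.24 Å in the calculation.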